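`[BH3-:7][NH3+:5].COC[C:3](C1CCC1)=[O:4]>>[BH2:7][NH2:5].COC[C@H:3](C1CCC1)[OH:4]`

`[BH3-:7][NH3+:5].COC[C:3](c1ccc(F)cc1)=[O:4]>>[BH2:7][NH2:5].COC[C@@H:3](c1ccc(F)cc1)[OH:4]`

The two reactions drawn here belong to one class: read from left to right, each is a transfer of two hydrogens from an amine borane to a carbonyl group.

The single change between the two structures is the group on C3: a cyclobutyl ring in the cyclobutyl member, a 4-fluorophenyl ring in the 4-fluorophenyl member. The cyclobutyl ring has four carbon atoms; the 4-fluorophenyl ring has six, with a fluorine atom on the carbon opposite the point of attachment. One reactant, the same in both members, is ammonia borane, with H7 on B7 and H5 on N5; as drawn, boron bears the negative formal charge and nitrogen the positive one. The other reactant is a ketone, with C3 as its carbonyl carbon and O4 as its carbonyl oxygen, and in both members C3 also bears a methoxymethyl group. In both reactions H5-O4 and H7-C3 form, while H5-N5 and B7-H7 break; C3-O4 drops to a single bond. The varied group is bonded directly to C3, an atom that gains a bond in the reaction. The products are aminoborane, with B7 bonded to N5, and a secondary alcohol, with the hydroxyl group at C3.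

Gaps of 1.0 kcal/mol or less are left uncalled; both members' barriers are counted from the separated molecules; electronic energy and the gas phase hold for every barrier here; the geometries come from B3LYP-D3(BJ)/def2-SVP for both levels.

The cyclobutyl member's barrier stands at 2.5 kcal/mol and the 4-fluorophenyl member's at 5.2 kcal/mol at M06-2X/def2-TZVP; the gap is 2.7 kcal/mol, and the lower barrier is the cyclobutyl member's.

The cyclobutyl member comes to a barrier of 5.0 kcal/mol at ωB97M-V/def2-TZVP, the 4-fluorophenyl member to one of 6.9 kcal/mol: the cyclobutyl member has the lower one, by 1.9 kcal/mol.

With the change of level the cyclobutyl member's barrier moves by +2.5 kcal/mol and the 4-fluorophenyl member's by +1.7 kcal/mol; the gap between the two, counted as the 4-fluorophenyl member's barrier less the cyclobutyl member's, changes from +2.7 kcal/mol to +1.9 kcal/mol, by 0.8 kcal/mol.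

With 85 pairs of 88 reactions of this class counted, the median size of a barrier's move is 1.9 kcal/mol, that of a gap's move 0.2 kcal/mol; 0.3 kcal/mol or less holds for eight of ten gaps; 49 of the pairs have a gap that is called at M06-2X/def2-TZVP: at ωB97M-V/def2-TZVP the order is kept in 48 of these, turned round in none and too close to call in 1; this pair is among those counted.

For a further pair of this class, the gap at ωB97M-V/def2-TZVP is usually found within 0.3 kcal/mol of the gap at M06-2X/def2-TZVP; against a gap's 0.2 kcal/mol, a barrier's own median move is 1.9 kcal/mol: twice as much or more; these numbers leave aside how near either level comes to the truth.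

Here the gap moves by 0.8 kcal/mol and so lies beyond the 0.3 kcal/mol that eight of ten keep; the order of the two holds, with the cyclobutyl member the lower at M06-2X/def2-TZVP as at ωB97M-V/def2-TZVP.

How often such an estimate holds was counted on some computed cases of the class; for further cases it may hold less often.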